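`C[C:6]#[N+:5][S-:2].COC(=O)O[CH:4]=[C:9](C)C`

What does replacing the methoxycarbonyloxy group on C4 by a formyl group do to the barrier and to the transition state when `C[C:6]#[N+:5][S-:2]` adds across the alkene?

In `COC(=O)O[CH:4]=[C:9](C)C` and in `C[C:9](C)=[CH:4]C=O` the double bond joins C4 to C9. C9 carries two methyl groups in both, and C4 carries one hydrogen and the varied group. In the methoxycarbonyloxy member an oxygen links that group to C4; in the formyl member the carbonyl carbon is bonded directly to C4. The change sits on an atom that gains a bond. S2-C4 forms at that atom, and C6-C9 forms at its neighbour C9. The product in each member is a five-membered ring of S2, N5, C6, C9 and C4.

From the structures alone the forecaster reasoned that the dipole was electron-rich and that its filled orbital would meet the alkene's empty one. A formyl group on C4 should withdraw electrons and bring that empty orbital down. An oxygen on C4 should donate into the double bond and push the empty orbital up. The forecaster judged that second pairing to be a mismatch with a weak interaction. The forecaster concluded that the formyl member would have the lower barrier. It guessed a size for the gap as well.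

Energies are given in electronic energy at ωB97M-V/def2-TZVP//B3LYP-D3(BJ)/def2-SVP in the gas phase, unless something else is named, and a barrier is counted from the separated molecules. On the order of the two members: the blind forecast that the formyl member would have the lower barrier holds: the barrier in electronic energy above the separated molecules at ωB97M-V/def2-TZVP//B3LYP-D3(BJ)/def2-SVP in the gas phase for the formyl member, 11.0 kcal/mol, is lower than that for the methoxycarbonyloxy member, 13.2 kcal/mol. The blind forecast of 4.0 kcal/mol for the gap by which the formyl member would lie below the other, both barriers taken in electronic energy above the separated molecules at ωB97M-V/def2-TZVP//B3LYP-D3(BJ)/def2-SVP in the gas phase, came out 1.8 kcal/mol too large, which counts as a hit. The barrier in electronic energy above the separated molecules at ωB97M-V/def2-TZVP//B3LYP-D3(BJ)/def2-SVP in the gas phase of the methoxycarbonyloxy member lies 2.2 kcal/mol above that of the formyl member.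

Now the transition states. The varied group stands on C4, and S2-C4 is the new bond at that atom. The optimised structures show 2.24 Å for C6-C9 and 2.73 Å for S2-C4 at the transition state of the methoxycarbonyloxy member, and 2.19 Å for C6-C9 and 2.74 Å for S2-C4 at the transition state of the formyl member. By bond order is meant the Wiberg bond order in the IAO basis, at B3LYP-D3(BJ)/def2-SVP. The two members are about the same in the S2-C4 distance, the share of its change in bond order that C6-C9 has made and the share of its change in bond order that S2-C4 has made, all at the transition state.

The other new bond, C6-C9, joins the carbon end of the dipole to C9. For this distance, C6-C9 at the transition state of the methoxycarbonyloxy member, 2.24 Å, is longer than that bond at the transition state of the formyl member, 2.19 Å. The transition state is early in both members.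

At the end of the step, the reaction energy in electronic energy between the separate, relaxed molecules of the two sides at ωB97M-V/def2-TZVP//B3LYP-D3(BJ)/def2-SVP in the gas phase for the formyl member, -46.4 kcal/mol, is higher than that for the methoxycarbonyloxy member, -50.2 kcal/mol. With the barriers taken once more, the barrier in electronic energy above the separated molecules at B3LYP-D3(BJ)/def2-SVP in the gas phase for the methoxycarbonyloxy member, 8.2 kcal/mol, is higher than that for the formyl member, 5.8 kcal/mol.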